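On seeing the two structures, the forecaster thought of a cyano group handed from one nitrogen to another while an amine adds to an imine. The reactants are `C[NH:9][C:6]#N` and `NC[N:5]=[CH2:4]`, and the one product is `C[NH:9][CH2:4][N:5](CN)[C:6]#N`. What can be read from the drawings alone? C4-N9 forms, N5-C6 forms, and N9-C6 breaks. The four reacting atoms C4, N5, C6 and N9 make a ring of four at the transition state.

What would have to be known to put a height on the barrier? The forecaster reasoned that N5 could approach C6 with little resistance. It reasoned that the N9-C6 bond should carry some double-bond character from the lone pair on N9, so that loosening it would cost energy. The forecaster judged that a ring of four atoms would give poor orbital alignment, and it concluded that the barrier should reflect both costs. For the geometry, the forecaster pictured C6 lying between its two nitrogen partners, and it expected C6 to stay closer to N9 than to N5. The forecaster thought that bond making and bond breaking would be balanced, so that the transition state should be central.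

Where do the atoms stand at the saddle point? The calculation gives lengths of 1.98 Å for C4-N9 and 1.72 Å for N5-C6 and 1.48 Å for N9-C6 at the transition state. Distances alone do not say what share of its change each bond has reached. That needs bond orders, and a definition comes with them: bond orders are Wiberg bond orders in the IAO basis and charges are IAO charges, at B3LYP-D3(BJ)/def2-SVP on the data set's geometries. With that in hand, the calculation gives a bond order of 0.55 for N5-C6 at the transition state and a bond order of 0.89 for N9-C6. The bond that closes the ring shows a bond order of 0.46 for C4-N9, and the former imine bond shows a bond order of 1.34 for C4-N5. On each bond's share of its change: C4-N9 stands at 44% of its change in bond order, N5-C6 stands at 47% of its change in bond order, and N9-C6 stands at 27% of its change in bond order. For the whole set, on average the three forming and breaking bonds stand at 39% of their change in bond order.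

How is the charge spread over the ring? The calculation finds C6 with a charge of 0.19 e and N5 with a charge of -0.31 e. The other two ring atoms appear as N9 with a charge of -0.27 e and C4 with a charge of -0.03 e.

Next come the energies, and a sceptic asks what kind of energy is meant and whose numbers they are. The convention is this: unless something else is named, an energy here is an electronic energy at B3LYP-D3/TZVP in the gas phase, and a barrier is counted from the separate reactants, each as the data set optimised it on its own. The saddle point and the energies, at B3LYP-D3/TZVP, come from the RGD1 data set, which assigned the saddle point to this reaction with a trained classifier and reports no path followed from it at a DFT level; ours, on the data set's geometries, are the bond orders and charges, at B3LYP-D3(BJ)/def2-SVP. For the forward direction the calculation gives a barrier in electronic energy at B3LYP-D3/TZVP in the gas phase (above the separate reactants, each as the data set optimised it on its own) that comes to 48.7 kcal/mol. Where does the product lie? The calculation gives a reaction energy of -17.5 kcal/mol in electronic energy at B3LYP-D3/TZVP in the gas phase (between the molecules of the two sides, each as the data set optimised it on its own). For the way back it gives a reverse barrier of 66.2 kcal/mol in electronic energy at B3LYP-D3/TZVP in the gas phase (above the product as the data set optimised it on its own).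

What remains is to set each item of the forecast beside its number. On the height: the blind forecast of 30.0 kcal/mol for the barrier in electronic energy at B3LYP-D3/TZVP in the gas phase (above the separate reactants, each as the data set optimised it on its own) lies 18.7 kcal/mol under the calculated value. On the forming bond to the cyano carbon: the blind forecast of 1.95 Å for N5-C6 at the transition state is 0.23 Å longer than the calculated value. On the breaking bond: the forecast of 1.60 Å for N9-C6 is 0.12 Å longer than the calculated value and counts as a hit. On the character of the saddle point: the blind forecast that the transition state would be central does not hold: this is an early transition state.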